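The bonds to be made and broken can be read from the reaction as drawn, `C/[CH:4]=[CH:9]\[CH2:3][O:6][C:7](C(F)(F)F)=[NH:5]>>C[C@@H:4]([CH:9]=[CH2:3])[NH:5][C:7](C(F)(F)F)=[O:6]`: N5-C4 forms and O6-C3 breaks. This review of the case starts from the reactant, `C/[CH:4]=[CH:9]\[CH2:3][O:6][C:7](=[NH:5])C(F)(F)F`. Its chain begins with a methyl group on C4, and C4 is joined by a double bond to C9, with the methyl group and C3 drawn cis across that bond. C9 is bonded to the methylene carbon C3, and C3 bears O6. O6 is bonded to C7, which carries the trifluoromethyl group and is double-bonded to N5, and N5 bears one hydrogen.

Six atoms lie along the path from N5 to C4: N5, C7, O6, C3, C9 and C4. The new bond N5-C4 joins the two ends of that path, and the bond O6-C3 is lost in the same step. At the saddle point the six reacting atoms form a ring, and its shape is a chair.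

Four further bonds change order. C7-O6 rises to a double bond and C3-C9 rises to a double bond. N5-C7 drops to a single bond and C9-C4 drops to a single bond. The product is the amide `[CH2:3]=[CH:9][C@H:4](C)[NH:5][C:7](=[O:6])C(F)(F)F`, in which N5 stands between C4 and C7 and still bears its hydrogen. C4 now bears the methyl group, a hydrogen, N5 and C9, and it is drawn as a stereocentre with one configuration. C9 and C3 form a vinyl group at the end of the new carbon skeleton.

How high is the barrier to this reorganisation, and how far does it differ from one setting to another?

Energies are electronic, at B3LYP-D3(BJ)/def2-SVP; the barrier is counted from the minimum at the reactant end of the path; each number in a solvent rests on single points at the gas-phase geometries and is set against the gas phase; 0.5 kcal/mol or less counts as about the same. For this step the calculation finds a barrier of 32.2 kcal/mol in the gas phase. Acetonitrile lowers the barrier by 3.7 kcal/mol in the conductor-like model and lowers it by 3.8 kcal/mol in SMD. Toluene lowers the barrier by 2.0 kcal/mol in the conductor-like model and lowers it by 1.7 kcal/mol in SMD. In the conductor-like model the barrier comes out 1.7 kcal/mol lower in acetonitrile than in toluene. The charges are IAO charges. The labelled atoms are, as drawn, the carbons C3, C4 and C9 of the three-carbon unit together with O6, C7 and N5 of the group bearing the trifluoromethyl substituent; among them N5-C4 forms, O6-C3 breaks, C7-O6 and C3-C9 rise to double bonds, and N5-C7 and C9-C4 drop to single bonds. The labelled atoms bear about as much charge, whatever its sign, at the transition state as at the reactant end of the path. In every 100 steps computed alike whose labelled atoms bear about as much charge, signs aside, at the transition state, acetonitrile in the conductor-like model lowers the barrier in 51, raises it in 16 and leaves it about the same in 33: this step belongs to the 51 with the lower barrier; in SMD acetonitrile lowers this step's barrier.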